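`CC[C-:9]([N+:5](C)=[CH2:4])[CH:8]=[C:10](C)[CH3:3]>>CC/[C:9]([N:5](C)[CH3:4])=[CH:8]/[C:10](C)=[CH2:3]`

`C[N+:5](=[CH2:4])[C-:9](c1cccnc1)[CH:8]=[C:10](C)[CH3:3]>>C[N:5]([CH3:4])/[C:9](c1cccnc1)=[CH:8]\[C:10](C)=[CH2:3]`

Each of the two reactions drawn here, read from left to right, is a [1,6] shift of hydrogen from a methyl group, cis to the dipole on the far carbon of the vinyl group, to the methylene end of a vinyl azomethine ylide, giving an N-methyl-1-aminodiene.

Same in both, so noted once: the reacting chain runs C4, N5, C9, C8, C10, C3. N5 carries a methyl group outside that chain, and C10 carries a methyl group besides C3. Each reactant is neutral overall, with a formal plus on N5 and a formal minus on C9. C4 is the methylene end, double-bonded to N5, and C3 is the methyl carbon that holds H3.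

H3 is the hydrogen that travels: H3-C4 forms and H3-C3 breaks, in the same step. C3-C10 rises to a double bond, and so does C8-C9. C10-C8 drops to a single bond, and so does N5-C4.

The one change is the group on C9: an ethyl group in the ethyl member, a 3-pyridyl ring in the 3-pyridyl member. C9 makes and breaks no bond to H3. It is bonded to N5, which is bonded to C4, and to C8, with C10 between C8 and C3.

Each product is a neutral diene whose double bonds are C3-C10 and C8-C9. N5 is now an amine nitrogen on C9, carrying two methyl groups, one of them built from C4 and H3.

The zero of both barriers is the reactant at its lowest located minimum; the level B3LYP-D3(BJ)/def2-SVP and the gas phase apply to every barrier here; gaps of 1.0 kcal/mol or less are left uncalled; both kinds of energy are computed on one set of geometries, optimised at B3LYP-D3(BJ)/def2-SVP, with the harmonic frequencies from there; 298.15 K and 1 atm, ideal gas, are the conditions of the free energies.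

In electronic energy one finds a barrier of 5.7 kcal/mol for the ethyl member and of 7.4 kcal/mol for the 3-pyridyl member, a gap of 1.7 kcal/mol with the ethyl member as the lower.

The ethyl member's barrier stands at 3.9 kcal/mol and the 3-pyridyl member's at 5.9 kcal/mol in free energy, a gap of 2.0 kcal/mol with the ethyl member as the lower.

With the change of the kind of energy the ethyl member's barrier moves by -1.8 kcal/mol and the 3-pyridyl member's by -1.5 kcal/mol; the 3-pyridyl member's barrier less the ethyl member's makes a gap of +1.7 kcal/mol before the change and of +2.0 kcal/mol after, a move of 0.3 kcal/mol.

Taking the counted pairs of the class together, 41 pairs of 49 reactions, a barrier's move has a median size of 0.5 kcal/mol, a gap's move one of 0.4 kcal/mol, and eight of ten gaps move by no more than 1.0 kcal/mol; the order that is called in electronic energy, in 23 pairs, stands in free energy in 17, is turned round in none and is too close to call in 6; this pair is among those counted.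

As for a further pair of this class, the gap in free energy is usually found within 1.0 kcal/mol of the gap in electronic energy; a barrier by itself moves by 0.5 kcal/mol in the median, more than a gap (0.4 kcal/mol) but less than twice as far; how true the harmonic treatment is lies outside these numbers.

This pair's own move of the gap, 0.3 kcal/mol, lies within the 1.0 kcal/mol that covers eight cases of ten; the ethyl member has the lower barrier in electronic energy and in free energy alike: the order holds.

How often such an estimate holds was counted on some computed cases of the class; for further cases it may hold less often.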